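I start with the drawing. The step in front of me is `O=C[C@@H:3]1[CH2:8][C:7](C(F)(F)F)=[N:2]1>>O=C/[CH:3]=[N:2]\[C:7](C(F)(F)F)=[CH2:8]`. The reactant holds a four-membered ring. C3 carries the aldehyde group and one hydrogen. C7 carries the trifluoromethyl group. C8 is a methylene that links C3 and C7. N2 carries no substituent and sits between C7 and C3.

Now I read the two sides against each other. The product is an open chain. C8-C3 breaks. C8-C7 rises to a double bond. N2-C3 rises to a double bond. C7-N2 drops to a single bond. The aldehyde group stays on C3, and the trifluoromethyl group stays on C7.

The step drawn here, read from left to right, is a four-electron ring opening of a 1-azetine.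

That leaves my questions. How high is the saddle point above the reactant? Does that height keep one value from one kind of energy to the next? What do other levels give on the same geometries? What does a solvent model do to it? And where does the step end?

I fix my reference now. What follows is electronic energy at ωB97M-V/def2-TZVP on geometries from B3LYP-D3(BJ)/def2-SVP in the gas phase wherever nothing else is named, with each barrier counted from the reactant at its lowest located minimum. I begin with the bare electronic energy, and the step faces a barrier in electronic energy above the reactant at its lowest located minimum at ωB97M-V/def2-TZVP//B3LYP-D3(BJ)/def2-SVP in the gas phase that comes to 31.1 kcal/mol.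

Now the vibrations enter. Zero-point energy comes in here, and I write down a barrier in electronic energy with zero-point energy above the reactant at its lowest located minimum at ωB97M-V/def2-TZVP//B3LYP-D3(BJ)/def2-SVP in the gas phase that comes to 29.8 kcal/mol. Enthalpy is the next kind, and I note a barrier in enthalpy above the reactant at its lowest located minimum at ωB97M-V/def2-TZVP//B3LYP-D3(BJ)/def2-SVP in the gas phase that comes to 29.6 kcal/mol.

The free energy of activation is the difference in Gibbs energy between the saddle point and the reactant, the quantity that enters the rate constant of the step. For this saddle point I have a barrier in free energy (harmonic, 1 atm) above the reactant at its lowest located minimum at ωB97M-V/def2-TZVP//B3LYP-D3(BJ)/def2-SVP in the gas phase that comes to 29.8 kcal/mol. The low modes are the next thing to treat, and I note a barrier in free energy (low modes after Grimme, 1 atm) above the reactant at its lowest located minimum at ωB97M-V/def2-TZVP//B3LYP-D3(BJ)/def2-SVP in the gas phase that comes to 29.9 kcal/mol. The standard state is the last choice. Here I note a barrier in free energy (harmonic, 1 M) above the reactant at its lowest located minimum at ωB97M-V/def2-TZVP//B3LYP-D3(BJ)/def2-SVP in the gas phase that comes to 29.8 kcal/mol.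

Now I keep the structures and change the method. On the geometries optimised at B3LYP-D3(BJ)/def2-SVP, the saddle point's and those of the minima on both sides, the barrier in electronic energy above the reactant at its lowest located minimum in the gas phase comes to 27.1 kcal/mol at B3LYP-D3(BJ)/def2-SVP, 27.7 kcal/mol at B3LYP/6-31G(d), 30.2 kcal/mol at PBE0-D3(BJ)/def2-SVP, 32.2 kcal/mol at ωB97X-D/6-311+G(d,p) and 31.1 kcal/mol at ωB97M-V/def2-TZVP. I set two of them against the level of the geometries. Set against B3LYP-D3(BJ)/def2-SVP, PBE0-D3(BJ)/def2-SVP//B3LYP-D3(BJ)/def2-SVP raises the barrier, counted from the reactant at its lowest located minimum, by 3.1 kcal/mol, both in electronic energy in the gas phase. The other comparison goes like this: set against B3LYP-D3(BJ)/def2-SVP, ωB97X-D/6-311+G(d,p)//B3LYP-D3(BJ)/def2-SVP raises the barrier, counted from the reactant at its lowest located minimum, by 5.1 kcal/mol, both in electronic energy in the gas phase.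

Solvent comes last, and I take one model for each of two solvents. Going from the gas phase to a conductor-like polarizable continuum model of acetonitrile at B3LYP-D3(BJ)/def2-SVP, in electronic energy, moves the barrier, counted from the reactant at its lowest located minimum, by 0.7 kcal/mol, which counts as about the same. I turn to the other solvent. Going from the gas phase to a conductor-like polarizable continuum model of toluene at B3LYP-D3(BJ)/def2-SVP, in electronic energy, moves the barrier, counted from the reactant at its lowest located minimum, by 0.3 kcal/mol, which counts as about the same.

Where does the step lead? The opening has a reaction energy in electronic energy between the minima at the two ends of the path at ωB97M-V/def2-TZVP//B3LYP-D3(BJ)/def2-SVP in the gas phase that comes to -1.8 kcal/mol.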